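`C[Si](C)(C)[C:3]1=[CH:6][S:1][C@H:4]1C`

S1-C4 is the one bond that has to break, and no new pair of atoms gets joined: `C[Si](C)(C)[C:3]1=[CH:6][S:1][C@H:4]1C>>C[Si](C)(C)/[C:3](=[CH:4]\C)[CH:6]=[S:1]`. As drawn, from left to right, this step is a four-electron ring opening of a 2H-thiete.

The drawn reactant is a four-membered ring of one sulfur and three carbons. C3 carries the trimethylsilyl group, and C4 carries a methyl group and a hydrogen. The open product keeps both groups on those same carbons. Once the ring is open, the other three ring bonds have to be redrawn. C3-C4 rises to a double bond. S1-C6 rises to a double bond. C6-C3 drops to a single bond.

A chemist reading this drawing has several questions. How far does S1-C4 stretch at the saddle point? How much of the redrawing is done by then? Where does that point lie between the two ends of the path?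

The optimised ring has S1-C4 at 1.89 Å at the reactant end of the path, and the saddle point has S1-C4 at 2.49 Å at the transition state. Bond orders are Wiberg bond orders in the IAO basis and charges are IAO charges, at B3LYP-D3(BJ)/def2-SVP. The breaking bond has a bond order of 0.54 for S1-C4 at the transition state, and S1-C4 has made 51% of its change in bond order. The saddle point gives the other three ring bonds a bond order of 1.40 for S1-C6, a bond order of 1.29 for C3-C4 and a bond order of 1.53 for C6-C3. The saddle point is central, and the path runs in one stage.

Which end of the breaking bond takes up electrons? The sulfur end has S1 with a charge of 0.08 e at the reactant end of the path and then S1 with a charge of -0.10 e at the transition state. The carbon end has C4 with a charge of -0.12 e at the reactant end of the path and then C4 with a charge of 0.01 e at the transition state.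

Now for the energy: how high is the climb, and where does the step end? Unless the sentence names something else, read every energy as enthalpy at M06-2X/def2-TZVP on geometries from B3LYP-D3(BJ)/def2-SVP in the gas phase and every barrier as measured from the minimum at the reactant end of the path. The climb comes out as a barrier of 25.2 kcal/mol in enthalpy above the minimum at the reactant end of the path at M06-2X/def2-TZVP//B3LYP-D3(BJ)/def2-SVP in the gas phase. How much does the answer depend on the method chosen? One set of structures, the saddle point and the minima on both sides as optimised at B3LYP-D3(BJ)/def2-SVP, gives a barrier in enthalpy above the minimum at the reactant end of the path in the gas phase of 19.3 kcal/mol at B3LYP-D3(BJ)/def2-SVP, 19.1 kcal/mol at B3LYP/6-31G(d), 24.1 kcal/mol at M06-2X/6-311+G(d,p), 24.7 kcal/mol at ωB97X-D/def2-SVP and 25.2 kcal/mol at M06-2X/def2-TZVP. And what happens with a solvent model around the molecule? The barrier, counted from the reactant at its lowest located minimum, falls by 2.0 kcal/mol on the way from the gas phase into the SMD (solvation model based on density) continuum model of acetonitrile, at B3LYP-D3(BJ)/def2-SVP, in electronic energy. The step closes with a 1.7 kcal/mol reaction energy in enthalpy between the minima at the two ends of the path at M06-2X/def2-TZVP//B3LYP-D3(BJ)/def2-SVP in the gas phase.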